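The ethoxy member is drawn as `CC(C)/[CH:5]=[S+:4]/[O-:2].CCO[C:1](C)=[CH2:7]>>CCO[C@@:1]1(C)[C@H:5](C(C)C)[S:4][O:2][CH2:7]1`, and the cyclopropyl member as `CC(C)/[CH:5]=[S+:4]/[O-:2].C[C:1](C1CC1)=[CH2:7]>>CC(C)[C@@H:5]1[S:4][O:2][CH2:7][C@@:1]1(C)C1CC1`.

One class holds both reactions shown: taken from left to right as drawn, either one is a 1,3-dipolar cycloaddition of a sulfine (a thiocarbonyl oxide) to an alkene.

Common to the ethoxy member and the cyclopropyl member is the sulfine on the left-hand side: C5 carries the isopropyl group and a hydrogen and is doubly bonded to S4, which bears a formal positive charge and is joined to O2, which bears a formal negative charge. Its partner on the left-hand side is in each case an alkene, with C1 doubly bonded to the methylene carbon C7 and a methyl group on C1. On the right-hand side stands one neutral molecule, a ring of five atoms running C1, C5, S4, O2, C7 and back to C1. Two bonds are new on that side, C5-C1 and O2-C7. The C5-S4 bond drops to a single bond, the C1-C7 bond drops to a single bond, and the formal charges on S4 and O2 are gone. The one group that is changed is the other substituent on C1: an ethoxy group, attached through its oxygen, in the ethoxy member, and a cyclopropyl group, attached through one of its ring carbons, in the cyclopropyl member. On both sides of each reaction this group sits directly on C1, an atom whose bonds change; in the product, C1 is the ring carbon bonded to C5 and C7.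

What is compared throughout is the electronic reaction energy at B3LYP-D3(BJ)/def2-SVP; the structures of reactants and products were optimised once, in the gas phase, and both media use them; a reaction energy is, for both members, the difference between the separate, relaxed molecules of the two sides, left-hand side subtracted from right-hand side; which member has the lower, that is the more negative, reaction energy is said only for differences above 1.0 kcal/mol.

The ethoxy member's reaction energy in the gas phase amounts to -35.2 kcal/mol, the cyclopropyl member's to -40.1 kcal/mol, so that the cyclopropyl member lies 4.9 kcal/mol lower.

For the reaction energy in a conductor-like polarizable continuum model of toluene the calculation returns -33.3 kcal/mol for the ethoxy member and -38.5 kcal/mol for the cyclopropyl member: the cyclopropyl member is lower in reaction energy by 5.2 kcal/mol.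

On paper, the cyclopropyl member's reaction forwards and the ethoxy member's backwards add up to an exchange, whose energy is the cyclopropyl member's reaction energy less the ethoxy member's.

The shifts from the gas phase to the conductor-like model of toluene are +1.9 kcal/mol (the ethoxy member) and +1.6 kcal/mol (the cyclopropyl member); the difference reads -4.9 kcal/mol in the gas phase and -5.2 kcal/mol in the conductor-like model of toluene and so changes by 0.3 kcal/mol.

In this class, where 480 pairs of 376 reactions are counted, a pair's difference changes by a median of 0.3 kcal/mol, against 1.8 kcal/mol for a reaction energy alone, both as sizes; in eight pairs out of ten the change is 0.5 kcal/mol or less; of 374 pairs with a lower member in the gas phase, that member is still the lower in the conductor-like model of toluene in 364, the other one in none, and the call is too close in 10; that count includes this pair.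

For a pair of the class that was not counted, take the difference as it stands in the gas phase and use that value in the conductor-like model of toluene: eight pairs out of ten stay within 0.5 kcal/mol; of the 374 ranked pairs the ranking survives in 364; the 0.3 kcal/mol of a difference compares with 1.8 kcal/mol for a reaction energy on its own: at least double; agreement between the two settings is counted; the accuracy of the continuum model is a separate matter.

The rule, applied to this pair, misses by 0.3 kcal/mol, within the 0.5 kcal/mol allowed; in the gas phase as in the conductor-like model of toluene, the lower reaction energy belongs to the cyclopropyl member.

How often such an estimate holds was counted on some computed cases of the class; for further cases it may hold less often.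

A basis as small as def2-SVP describes oxidised sulfur poorly. On the same geometries the more reliable ωB97M-V/def2-TZVP gives gas-phase reaction energies of -25.8 kcal/mol for the ethoxy member and -32.1 kcal/mol for the cyclopropyl member.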